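`[H]/N=[C:7](/N)[NH:4][CH2:5][N:3](C)C>>[NH:4]=[CH2:5].[H]/N=[C:7](/N)[N:3](C)C`

As drawn, a guanidine carries on one nitrogen a methylene group that ends in a dimethylamino group. The products are methanimine and a guanidine with the dimethylamino group on its central carbon. N3-C7 forms; N4-C7 and C5-N3 break. The reacting atoms form a ring of four atoms at the transition state.

In the calculation, at the product end of the path the product molecules lie side by side in one complex.

The Wiberg bond orders (IAO basis, at B3LYP-D3(BJ)/def2-SVP) of the bonds that change, each at the reactant end of the path, at the transition state and at the product end: N3-C7 0.01, 0.72, 1.07; N4-C7 1.11, 0.31, 0.00; C5-N3 1.02, 0.76, 0.01; C5-N4 0.97, 1.22, 2.03.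

N4-C7 joins the guanidine carbon to the nitrogen that leaves with the methylene group, and C5-N3 joins that methylene carbon to the dimethylamino nitrogen. By the computed orders, at the transition state N4-C7, which breaks, has gone through 72% of its change in bond order, the most among the bonds that form or break, and C5-N3, which breaks, through 26%, the least.

Over the bonds that form or break (N3-C7, N4-C7 and C5-N3), and not over those that only change their order, the synchronicity at the transition state comes to 0.73; at 1 all of them would have gone through the same share of their change in bond order.

The transition state has a single imaginary frequency of 410i cm-1; of the stretching of the three forming and breaking bonds in that mode N4-C7 makes up the largest share, 60%.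

Again reactant end, transition state, product end of the path: the labelled atoms' IAO charges, at B3LYP-D3(BJ)/def2-SVP, in e: C7 0.35, 0.35, 0.34; N4 -0.39, -0.66, -0.39; C5 -0.04, -0.02, -0.07; N3 -0.24, -0.04, -0.22.

N4 is the nitrogen with one hydrogen between the guanidine carbon and the methylene group; N3 is the nitrogen that bears the two methyl groups. The calculation finds that N4 is more negative at the transition state than at either end of the path: by 0.27 e than at the reactant end, by 0.27 e than at the product end; N3 is more positive at the transition state than at either end of the path: by 0.20 e than at the reactant end, by 0.18 e than at the product end.

The Wiberg orders of an atom's own changing bonds, summed at the reactant end of the path, then at the transition state, then at the product end: N4 (N4-C7 and C5-N4): 2.08, 1.53, 2.03, with its lowest value at the transition state; N3 (N3-C7 and C5-N3): 1.03, 1.48, 1.08, with its highest value at the transition state.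

Of every 100 labelled atoms, in the steps computed for this set as this one was, that have two or more changing bonds and are more negative at the transition state than at either end of the path, the sum of these bonds' orders is lowest at the transition state, by 0.10 or more against both ends, in 95, neither lowest nor highest by that much in 5, and highest in 0; N4 is one of the 95 with the lowest sum at the transition state.

For the passage of the dimethylamino group from the methylene carbon to the guanidine carbon the computed path has a 63.3 kcal/mol barrier in electronic energy above the minimum at the reactant end of the path at ωB97M-V/def2-TZVP//B3LYP-D3(BJ)/def2-SVP in the gas phase.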